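In `C[NH:8][NH:6][C:5](C)(O)[CH3:2]` the hydroxyl-bearing carbon C5 carries two methyl groups, one of which is C2, and is bonded to N6. N6 holds one hydrogen and links C5 to N8, and N8 holds a methyl group and the hydrogen H8. C2 is a methyl carbon with three hydrogens, and C5 has no hydrogen of its own. The step is drawn as `C[NH:8][NH:6][C:5](C)(O)[CH3:2]>>C/[N:8]=[NH+:6]\[C-:5](C)O.[CH4:2]`. What changes in this step is this: a carbon-hydrogen bond forms, a carbon-carbon bond breaks, a hydrogen-nitrogen bond breaks and a nitrogen-nitrogen single bond becomes a double bond; the class of this step holds steps that start from one molecule, taken from a public data set and computed anew, that share one pattern of such changes with it. The class takes in which changing bonds share an atom and leaves out all else in a structure; in size the members go up to 10 non-hydrogen atoms. Between the named atoms, the C5-C2 bond breaks and the N8-H8 bond breaks, while the new C2-H8 bond forms. The methyl carbon C2 and H8 end up in methane, `[CH4:2]`, with C2 now bearing four hydrogens. The reactant carries no formal charge, and one molecule gives two. The other product, `C/[N:8]=[NH+:6]\[C-:5](C)O`, has a nitrogen-nitrogen double bond as its new feature. N8 now bears its methyl group and that double bond, with H8 gone. N6 bears its hydrogen and a formal positive charge. C5 bears a formal negative charge, the hydroxyl group and the remaining methyl group. The two formal charges stand on neighbouring atoms, N6 and C5. The two barriers told here count from the minimum at the reactant end of the path; in this class one molecule passes through the saddle point; all at B3LYP-D3(BJ)/def2-SVP in the gas phase, the geometries and harmonic frequencies too. At absolute zero the vibrations still hold energy, the zero-point energy; its change up to the saddle point corrects the electronic barrier. The electronic barrier of this step, 64.6 kcal/mol, becomes 58.8 kcal/mol with zero-point energy: the correction amounts to -5.8 kcal/mol. The class is counted over 51 steps: their median correction is -5.3 kcal/mol, and four in five of them fall between -6.0 kcal/mol and -4.7 kcal/mol; the step told here lies inside that range. A margin of 0.7 kcal/mol around the electronic barrier less 5.3 kcal/mol took in at least four in five of these steps: keep it for a further step. On this step the rule predicts 59.3 kcal/mol, the calculation finds 58.8 kcal/mol, 0.5 kcal/mol away, inside the margin. With the geometries unchanged, a better level, ωB97M-V/def2-TZVP, gives this step an electronic barrier of 72.6 kcal/mol.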